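The forecaster could see the two structures, the bonds that change, the level and the medium. It could see no number of the calculation. I start from the same place.

As drawn, from left to right, this step is a [2+2] cycloaddition of two ketenes to a cyclobutane-1,3-dione. Partner A is `C[CH:6]=[C:2]=O`, which bears C2 and C6, and partner B is `O=[C:5]=[CH:9]C(F)(F)F`, which bears C5 and C9. I read the drawing. C6 carries the methyl group. C9 carries the trifluoromethyl group. C2 and C5 each carry an oxygen. C6-C5 forms, and C2-C9 forms. The drawn ring has four atoms, with two carbonyl groups across from each other.

Now I follow the forecaster's reasoning, one step at a time. The forecaster reasoned that the methyl group would push electron density onto C6. It reasoned that this would make C6 the best nucleophile in the system. The forecaster thought the trifluoromethyl group would drain density from its ketene. It thought this would make C5 the most electrophilic site. So C6-C5 should be the shorter forming bond at the transition state. C2-C9 should still be a contact held mainly by electrostatics. The forecaster guessed a length for each.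

Next comes the energy. The forecaster reasoned that the two ketenes would have to twist into a crossed arrangement and lose part of their conjugation. It argued that charge transfer from partner A to partner B should stabilise the transition state. With both in mind it guessed a single value for the barrier above the complex.

Then comes the look of the transition state. The forecaster reasoned that C6-C5 would be formed in good part and that C2-C9 would be hardly begun. The forecaster concluded that the transition state would be central overall.

That completes the forecast. I take the geometry next, then the energies, then the look of the transition state.

Where must the new bonds end up? The product end of the path has a C6-C5 distance of 1.54 Å at the product end of the path and a C2-C9 distance of 1.56 Å. I step back to the saddle point. Here the optimised structure has a C6-C5 distance of 1.66 Å at the transition state. The forecast of 2.05 Å for C6-C5 is 0.39 Å longer than the calculated value. I move to the other forming bond. The calculation gives a C2-C9 distance of 2.55 Å. The forecast of 2.75 Å for C2-C9 is 0.20 Å longer than the calculated value.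

I turn to the energies. Before any of them I fix the convention. The level is ωB97M-V/def2-TZVP//B3LYP-D3(BJ)/def2-SVP in the gas phase and the energies are given in electronic energy, unless something else is named; a barrier is counted from the complex of the two partners. I begin with the whole step, for which the calculation gives a -23.9 kcal/mol reaction energy in electronic energy between the minima at the two ends of the path at ωB97M-V/def2-TZVP//B3LYP-D3(BJ)/def2-SVP in the gas phase.

What does reaching the saddle point cost each partner? The electronic distortion energy of partner B at B3LYP-D3(BJ)/def2-SVP in the gas phase, 33.0 kcal/mol, is larger than that of partner A, 15.0 kcal/mol. Set against this stands an electronic interaction energy of -35.5 kcal/mol between the two distorted partners at the transition state at B3LYP-D3(BJ)/def2-SVP in the gas phase.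

Now the climb itself. The calculation offers a 12.6 kcal/mol barrier in electronic energy above the separated molecules at B3LYP-D3(BJ)/def2-SVP in the gas phase. Its second figure is an 18.3 kcal/mol barrier in electronic energy above the complex of the two partners at ωB97M-V/def2-TZVP//B3LYP-D3(BJ)/def2-SVP in the gas phase. The blind forecast of 20.0 kcal/mol for the barrier in electronic energy above the complex of the two partners at ωB97M-V/def2-TZVP//B3LYP-D3(BJ)/def2-SVP in the gas phase lies 1.7 kcal/mol over the calculated value and counts as a hit.

Last comes the look of the transition state. Bond orders are Wiberg bond orders in the IAO basis and charges are IAO charges, at B3LYP-D3(BJ)/def2-SVP. In the computed structure I read a C6-C5 bond order of 0.73 at the transition state and a C2-C9 bond order of 0.18. C6-C5 has covered 77% of the way to its product bond order. C2-C9 has covered 20% of the way to its product bond order. On average the two forming bonds stand at 48% of their change in bond order. The calculation adds a synchronicity of 0.41 at the transition state. The blind forecast that the transition state would be central holds: this is a central transition state.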